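How high is the barrier for this diazo ketone to lose dinitrogen and become a ketene, and what does the transition state look like?

Start with what the forecaster had in hand: the structures, the bonds that change, the level, the medium and what was asked. It had no number from the calculation. So let us read the drawing first, as it did. The reaction is `CC(C)(C)OC(=O)[CH2:1][C:5](=O)[CH:2]=[N+:7]=[N-:8]>>CC(C)(C)OC(=O)[CH2:1][CH:2]=[C:5]=O.[N:7]#[N:8]`.

On the left, C5 is a carbonyl carbon bonded to C1 and C2. C1 is a methylene that carries the ester group, and C2 carries the diazo group, with N7 bonded to C2 and N8 at the end. On the right stand the ketene `CC(C)(C)OC(=O)[CH2:1][CH:2]=[C:5]=O` and dinitrogen `[N:7]#[N:8]`. So C1 moves from C5 to C2: C1-C2 forms, C1-C5 breaks, C2-N7 breaks, C5-C2 rises to a double bond, and N7-N8 rises to a triple bond.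

The forecaster judged this to be a concerted Wolff rearrangement, with dinitrogen loss and the shift of C1 in one transition state. The forecaster reasoned that the ketone carbonyl on C5 would stabilize the diazo reactant by conjugation and raise the barrier. It also thought that the ester group on the migrating methylene would make the shift harder and add to the barrier. The forecaster concluded that the loss of dinitrogen and the formation of the ketene would make the step strongly exergonic and keep the transition state from being late. The forecaster pictured C2-N7 as stretched but still unbroken at the transition state and C1-C2 as only partly formed. That picture should put the transition state in the middle of the path. The forecaster guessed a value for the barrier and a length for each of those two bonds.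

Now for the calculation, and first a convention: unless something else is named, an energy here is a free energy (low modes after Grimme, 1 M) at B3LYP-D3(BJ)/def2-TZVP on geometries from B3LYP-D3(BJ)/def2-SVP in the gas phase, and a barrier is counted from the reactant at its lowest located minimum. For this step the calculation arrives at a barrier in free energy (low modes after Grimme, 1 M) above the reactant at its lowest located minimum at B3LYP-D3(BJ)/def2-TZVP//B3LYP-D3(BJ)/def2-SVP in the gas phase that comes to 34.4 kcal/mol. The blind forecast of 28.0 kcal/mol for the barrier in free energy (low modes after Grimme, 1 M) above the reactant at its lowest located minimum at B3LYP-D3(BJ)/def2-TZVP//B3LYP-D3(BJ)/def2-SVP in the gas phase lies 6.4 kcal/mol under the calculated value. Across the whole reaction there is a reaction energy in free energy (low modes after Grimme, 1 M) between the separate, relaxed molecules of the two sides at B3LYP-D3(BJ)/def2-TZVP//B3LYP-D3(BJ)/def2-SVP in the gas phase that comes to -37.7 kcal/mol.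

Next, the saddle point itself. It has a single imaginary frequency of 290i cm-1, and the path has a single stage. Of the stretching of the three forming and breaking bonds in the imaginary mode, C2-N7 makes up 71%, and of the stretching of the three forming and breaking bonds in the imaginary mode, C1-C2 makes up 24%.

Take the bond to the departing nitrogen. The path begins with C2-N7 measuring 1.31 Å at the reactant end of the path, and the saddle point has C2-N7 measuring 2.19 Å at the transition state. The forecast of 1.90 Å for C2-N7 is 0.29 Å shorter than the calculated value.

Turn to the new bond, where the optimised structure has C1-C2 measuring 2.21 Å, and the path ends with C1-C2 measuring 1.51 Å at the product end of the path. The blind forecast of 2.10 Å for C1-C2 at the transition state is 0.11 Å shorter than the calculated value and counts as a hit.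

The bond that C1 gives up goes from C1-C5 measuring 1.54 Å at the reactant end of the path to C1-C5 measuring 1.61 Å at the transition state. C1-C2 at the transition state, 2.21 Å, is longer than C1-C5, 1.61 Å.

Lengths now give way to bond orders and charges, and the charges are IAO charges and the bond orders are of Wiberg's kind, in the IAO basis, at B3LYP-D3(BJ)/def2-SVP. The transition state carries a bond order of 0.22 for C2-N7 at the transition state, a bond order of 0.18 for C1-C2 and a bond order of 0.77 for C1-C5. Meanwhile N7 goes from a charge of 0.26 e on N7 at the reactant end of the path to a charge of 0.05 e on N7 at the transition state.

Set against the two ends of the path, C2-N7 has made 84% of its change in bond order. For the carbon skeleton, C1-C2 has made 18% of its change in bond order, and C1-C5 has made 19% of its change in bond order. Along the path C2-N7 changes before C1-C2. On average the three forming and breaking bonds stand at 40% of their change in bond order at the transition state. The blind forecast that the transition state would be central holds: this is a central transition state.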